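Start with what the drawing of `CCC/[CH:5]=[CH:4]/[O:9][CH2:1]/[CH:3]=[CH:6]/C` can vouch for. A single oxygen, O9, joins two carbon chains. On one side stands C4, doubly bonded to C5, and C5 carries a propyl group. On the other side stands the methylene carbon C1, joined to C3, and C3 is doubly bonded to C6, which carries a methyl group. Both double bonds are drawn trans. Each reacting chain thus ends in a substituted carbon, propyl on C5 and methyl on C6.

Which bonds have to change? C5-C6 forms and O9-C1 breaks. C4-O9 rises to a double bond, and so does C1-C3. C5-C4 drops to a single bond, and so does C3-C6. All of this happens in the same step, and the reacting atoms form a ring of six at the transition state.

Where, then, is the fork? Both paths make and break these same bonds. They go by different names: the ring is a chair on one path and a boat on the other. The chair path ends at `[CH2:1]=[CH:3][C@@H:6](C)[C@@H:5]([CH:4]=[O:9])CCC`, the boat path at `[CH2:1]=[CH:3][C@H:6](C)[C@@H:5]([CH:4]=[O:9])CCC`. These two drawings agree at C5 and differ in the configuration at C6. The drawings settle which atoms end up joined, but what they cannot supply is any height.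

What could be said before any calculation? The forecaster reasoned that the trans double bonds would place propyl and methyl in pseudo-equatorial positions in the chair. The forecaster reasoned that the boat would bring eclipsed bonds along the ring and a less favourable overlap at the forming bond. The forecaster argued that nothing in this open-chain molecule should make the boat competitive. The forecaster expected that the chair path would have the lower barrier, and it guessed a definite size for the gap.

Now the energies. What follows is electronic energy at ωB97M-V/def2-TZVP on geometries from B3LYP-D3(BJ)/def2-SVP in the gas phase wherever nothing else is named, with each barrier counted from the reactant at its lowest located minimum. On the order of the two barriers, the blind forecast that the chair path would have the lower barrier holds: the barrier in electronic energy above the reactant at its lowest located minimum at ωB97M-V/def2-TZVP//B3LYP-D3(BJ)/def2-SVP in the gas phase on the boat path, 37.0 kcal/mol, is higher than that on the chair path, 32.4 kcal/mol. The blind forecast of 5.0 kcal/mol for the gap by which the chair path would lie below the other, both barriers taken in electronic energy above the reactant at its lowest located minimum at ωB97M-V/def2-TZVP//B3LYP-D3(BJ)/def2-SVP in the gas phase, came out 0.4 kcal/mol too large, which counts as a hit.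

A sceptic wants that gap stated on its own: the barrier in electronic energy above the reactant at its lowest located minimum at ωB97M-V/def2-TZVP//B3LYP-D3(BJ)/def2-SVP in the gas phase of the chair path lies 4.6 kcal/mol below that of the boat path. The chair path is favoured over the boat path, of the paths computed.

What does the level that supplied the geometries say? The barrier in electronic energy above the reactant at its lowest located minimum at B3LYP-D3(BJ)/def2-SVP in the gas phase on the chair path, 27.1 kcal/mol, is lower than that on the boat path, 30.2 kcal/mol.

What lies beyond each transition state? The chair path comes to a reaction energy of -14.8 kcal/mol in electronic energy between the separate, relaxed molecules of the two sides at ωB97M-V/def2-TZVP//B3LYP-D3(BJ)/def2-SVP in the gas phase on the chair path. The boat path comes to a reaction energy of -15.8 kcal/mol in electronic energy between the separate, relaxed molecules of the two sides at ωB97M-V/def2-TZVP//B3LYP-D3(BJ)/def2-SVP in the gas phase on the boat path.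

What do the two transition states look like, then? On the chair path the optimised structure has 2.39 Å for C5-C6 and 1.99 Å for O9-C1 at the chair transition state. On the boat path the optimised structure has 2.48 Å for C5-C6 and 2.06 Å for O9-C1 at the boat transition state.

Lengths alone leave open how far the bonding has travelled, and that needs a measure. The bond orders are of Wiberg's kind, in the IAO basis, at B3LYP-D3(BJ)/def2-SVP. With that measure in hand, the mean share of their change in bond order that the two forming and breaking bonds have made at the boat transition state, 47%, and that at the chair transition state, 46%, are about the same. Where do the two structures stand on their paths? The transition state is central in both paths.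

Which of the two bonds has moved on the further? At the chair transition state, O9-C1 is further along than C5-C6, and O9-C1 is further along than C5-C6 at the boat transition state. How evenly do the two bonds share the change? The synchronicity at the boat transition state, 0.62, is smaller than that at the chair transition state, 0.69.

One question remains. Does the C5-C6 distance at the transition state go along with the barrier?

In this pair the lower barrier in electronic energy above the reactant at its lowest located minimum at ωB97M-V/def2-TZVP//B3LYP-D3(BJ)/def2-SVP in the gas phase goes with the shorter C5-C6 distance at the transition state.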